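Take a look at the step as drawn: `C[N:7]=[N+:9]=[N-:6].c1cc(C[C:8]#[CH:2])co1>>C[n:7]1[n:9][n:6][c:8](Cc2ccoc2)[cH:2]1`. On the left, the azide carries a methyl group on N7. N9 in the middle bears the formal positive charge, and N6 at the other end bears the formal negative charge and no further group. In the alkyne, C2 is the terminal carbon and bears one hydrogen, while C8 bears a methylene group that leads on to a furan ring. Which bonds must form? N7-C2 forms and N6-C8 forms, so N7, N9, N6, C8 and C2 end up in one ring, with the methyl group on N7 and the methylene group on C8.

As drawn, from left to right, this step is a 1,3-dipolar cycloaddition of an azide to an alkyne.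

Now, how high is the barrier of this step? When somebody asks you for that number, which one do you quote? Does it move with the kind of energy, with the level, with the medium, and by how much?

We start from one convention: unless something else is named, barriers are counted from the separated molecules and given in electronic energy, in the gas phase, at ωB97M-V/def2-TZVP//B3LYP-D3(BJ)/def2-SVP. On that footing, the calculation gives a barrier of 19.3 kcal/mol at ωB97M-V/def2-TZVP//B3LYP-D3(BJ)/def2-SVP in the gas phase, in electronic energy, above the separated molecules.

Now walk through the kinds of energy. What about the zero-point energy? You arrive at a barrier of 20.0 kcal/mol at ωB97M-V/def2-TZVP//B3LYP-D3(BJ)/def2-SVP in the gas phase, in electronic energy with zero-point energy, above the separated molecules. And enthalpy? Here you find a barrier of 19.7 kcal/mol at ωB97M-V/def2-TZVP//B3LYP-D3(BJ)/def2-SVP in the gas phase, in enthalpy, above the separated molecules.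

Free energy is the next stop. The free energy of activation is the difference in Gibbs free energy between the saddle point and the separated molecules, at a chosen temperature and standard state. The calculation yields a barrier of 31.7 kcal/mol at ωB97M-V/def2-TZVP//B3LYP-D3(BJ)/def2-SVP in the gas phase, in free energy (harmonic, 1 atm), above the separated molecules. What of the low modes? You now read a barrier of 32.6 kcal/mol at ωB97M-V/def2-TZVP//B3LYP-D3(BJ)/def2-SVP in the gas phase, in free energy (low modes after Grimme, 1 atm), above the separated molecules. And the standard state? Your harmonic figure turns into a barrier of 29.8 kcal/mol at ωB97M-V/def2-TZVP//B3LYP-D3(BJ)/def2-SVP in the gas phase, in free energy (harmonic, 1 M), above the separated molecules. Your low-mode figure turns into a barrier of 30.7 kcal/mol at ωB97M-V/def2-TZVP//B3LYP-D3(BJ)/def2-SVP in the gas phase, in free energy (low modes after Grimme, 1 M), above the separated molecules.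

Next, keep the geometries and swap the electronic method. What comes out? With the saddle point and the minima on both sides kept as optimised at B3LYP-D3(BJ)/def2-SVP, the barrier in electronic energy above the separated molecules in the gas phase comes to 13.7 kcal/mol at B3LYP-D3(BJ)/def2-SVP, 17.8 kcal/mol at B3LYP/6-31G(d), 17.4 kcal/mol at B3LYP-D3(BJ)/def2-TZVP, 17.6 kcal/mol at ωB97X-D/def2-SVP and 19.3 kcal/mol at ωB97M-V/def2-TZVP.

How far does each one stand from the level of the geometry? Start with this one: from B3LYP-D3(BJ)/def2-SVP to B3LYP/6-31G(d)//B3LYP-D3(BJ)/def2-SVP the barrier, counted from the separated molecules, rises by 4.1 kcal/mol; both barriers are in electronic energy in the gas phase. Next, from B3LYP-D3(BJ)/def2-SVP to B3LYP-D3(BJ)/def2-TZVP//B3LYP-D3(BJ)/def2-SVP the barrier, counted from the separated molecules, rises by 3.7 kcal/mol; both barriers are in electronic energy in the gas phase. Then, from B3LYP-D3(BJ)/def2-SVP to ωB97X-D/def2-SVP//B3LYP-D3(BJ)/def2-SVP the barrier, counted from the separated molecules, rises by 3.9 kcal/mol; both barriers are in electronic energy in the gas phase.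

Last, replace the vacuum by a continuum. You have two solvents here, each with two models. Take the first solvent: at B3LYP-D3(BJ)/def2-SVP, in electronic energy, a conductor-like polarizable continuum model of toluene in place of the gas phase raises the barrier, counted from the separated molecules, by 1.3 kcal/mol. With its other model, at B3LYP-D3(BJ)/def2-SVP, in electronic energy, the SMD (solvation model based on density) continuum model of toluene in place of the gas phase moves the barrier, counted from the separated molecules, by 0.1 kcal/mol: the two values count as about the same. Now the second solvent: at B3LYP-D3(BJ)/def2-SVP, in electronic energy, a conductor-like polarizable continuum model of acetonitrile in place of the gas phase raises the barrier, counted from the separated molecules, by 2.2 kcal/mol. With its other model, at B3LYP-D3(BJ)/def2-SVP, in electronic energy, the SMD (solvation model based on density) continuum model of acetonitrile in place of the gas phase raises the barrier, counted from the separated molecules, by 1.1 kcal/mol.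

And where does the step lead? The step has a reaction energy of -73.5 kcal/mol at ωB97M-V/def2-TZVP//B3LYP-D3(BJ)/def2-SVP in the gas phase, in electronic energy, between the minima at the two ends of the path. The step shows a reaction energy of -71.4 kcal/mol at B3LYP-D3(BJ)/def2-SVP in the gas phase, in electronic energy, between the minima at the two ends of the path.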